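`C[C@@H:1]1[CH:9]=[C:8](C(=O)C(F)(F)F)[CH2:5][N:6]=[N:4]1>>C/[CH:1]=[CH:9]\[C:8](C(=O)C(F)(F)F)=[CH2:5].[N:6]#[N:4]`

`C[C@H:1]1[CH:9]=[C:8](c2cccc(Cl)c2)[CH2:5][N:6]=[N:4]1>>C/[CH:1]=[CH:9]\[C:8](c1cccc(Cl)c1)=[CH2:5].[N:6]#[N:4]`

As drawn, from left to right, either reaction is a retro-Diels-Alder loss of dinitrogen from a 3,6-dihydropyridazine to a diene.

In the trifluoroacetyl member and the 3-chlorophenyl member alike, the reactant is a six-membered ring of four carbons and two nitrogens, read around in the order C1, C9, C8, C5, N6, N4. C1 carries a methyl group and is bonded to N4; C5 is a methylene carbon bonded to N6. The ring holds two double bonds, C9-C8 and N6-N4. In both reactions the bonds C1-N4 and C5-N6 break, and the ring opens into two fragments. Within these fragments, C1-C9 rises to a double bond, C8-C5 rises to a double bond, C9-C8 drops to a single bond, and N6-N4 rises to a triple bond. The one group that is changed sits on C8: a trifluoroacetyl group, joined through its carbonyl carbon, in the trifluoroacetyl member, and a 3-chlorophenyl group, joined through a ring carbon, in the 3-chlorophenyl member. C8 belongs to neither breaking bond; it stands next to C5, an end of C5-N6. The products of each reaction are dinitrogen and an open-chain diene whose double bonds C1-C9 and C8-C5 are linked by C9-C8, with the methyl group on C1 and the changed group on C8.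

Both kinds of energy rest on the geometries computed at B3LYP-D3(BJ)/def2-SVP, and the harmonic frequencies are computed there too; the level and the medium stay the same throughout: B3LYP-D3(BJ)/def2-SVP, in the gas phase; a gap is called only where it is larger than 1.0 kcal/mol; the zero of both barriers is the reactant at its lowest located minimum; to get the zero-point-corrected energy, the harmonic vibrations' zero-point energy is added to the electronic energy.

In electronic energy one finds a barrier of 12.0 kcal/mol for the trifluoroacetyl member and of 13.9 kcal/mol for the 3-chlorophenyl member: the two lie 1.9 kcal/mol apart, and the trifluoroacetyl member has the lower barrier.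

The trifluoroacetyl member's barrier stands at 10.2 kcal/mol and the 3-chlorophenyl member's at 12.1 kcal/mol in the zero-point-corrected energy; the trifluoroacetyl member's is the lower by 1.9 kcal/mol.

With the change of the kind of energy the trifluoroacetyl member's barrier moves by -1.8 kcal/mol and the 3-chlorophenyl member's by -1.8 kcal/mol; the gap, the 3-chlorophenyl member's barrier less the trifluoroacetyl member's, stays at +1.9 kcal/mol: unchanged to the tenth.

For the 315 pairs counted in this class, which 253 reactions make up, a gap moves by 0.1 kcal/mol in the median where a barrier moves by 1.8 kcal/mol (sizes alone), and by 0.3 kcal/mol or less in eight pairs of ten; of the 144 pairs whose gap is called in electronic energy, the order in the zero-point-corrected energy is the same in 131, the reverse in none and too close to call in 13; this pair is among those counted.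

Turning to a further pair of the class, the gap in the zero-point-corrected energy is estimated as the gap in electronic energy, plus or minus 0.3 kcal/mol in eight cases of ten; the barriers themselves move at least twice as far: 1.8 kcal/mol in the median against 0.1 kcal/mol; the 0.3 kcal/mol comes from the spread of the gaps' moves and says nothing of the error of the harmonic treatment.

Here the gap moves by 0.0 kcal/mol, which is within the allowance of 0.3 kcal/mol; and the order stands: the lower barrier is the trifluoroacetyl member's in electronic energy and in the zero-point-corrected energy.

How often such an estimate holds was counted on some computed cases of the class; for further cases it may hold less often.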